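Student: What becomes of the barrier of this step when its energy is computed a second way, and what do I allow for on the next step of its kind?

Tutor: Start with what stands at the reacting atoms. In the nitrile oxide `[CH:9]#[N+:2][O-:6]`, the carbon C9 carries one hydrogen and no other group. It is joined by a triple bond to N2, which bears the formal plus charge, and N2 is joined to O6, which bears the formal minus charge. In the nitrile `COC(=O)[C:8]#[N:7]`, C8 and N7 are the two atoms of the cyano group. C8 also carries the ester group, a carbonyl carbon with its methoxy oxygen, and N7 carries no substituent. The reaction as drawn is `[CH:9]#[N+:2][O-:6].COC(=O)[C:8]#[N:7]>>COC(=O)[c:8]1[o:6][n:2][cH:9][n:7]1`.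

The step drawn here, read from left to right, is a 1,3-dipolar cycloaddition of a nitrile oxide to a nitrile.

Now follow the atoms. C9-N7 forms, joining the hydrogen-bearing carbon to the nitrogen of the cyano group. O6-C8 forms, joining the oxygen to the carbon that carries the ester group. At the saddle point the reacting atoms C9, N2, O6, C8 and N7 form a ring of five atoms. In a Kekulé drawing of the product, C9-N2 drops from a triple to a double bond, and N7-C8 does the same. N2-O6 is drawn as a single bond on both sides.

The product has a new five-membered ring of one oxygen, two nitrogens and two carbons, and it bears no formal charges. C9 keeps its hydrogen and now stands between N2 and N7, while C8 keeps the ester group and now stands between O6 and N7.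

Both barriers are electronic energies in the gas phase, counted from the separated molecules, on geometries from B3LYP-D3(BJ)/def2-SVP. This step's barrier reads 10.4 kcal/mol at B3LYP-D3(BJ)/def2-SVP and 12.2 kcal/mol at B3LYP-D3(BJ)/def2-TZVP, a move by +1.8 kcal/mol. Its class, 56 steps computed alike, has a median of +2.6 kcal/mol for that change, with eight of ten from +1.9 kcal/mol to +3.4 kcal/mol: this step lies under the lower end of that span. The barrier at B3LYP-D3(BJ)/def2-SVP with the class's median added came within 0.8 kcal/mol of the barrier at B3LYP-D3(BJ)/def2-TZVP in eight of ten or more of these steps: allow for as much on a next step of the class. This step's own sum, 13.0 kcal/mol, misses its barrier at B3LYP-D3(BJ)/def2-TZVP by 0.8 kcal/mol: within the allowance; that allowance is the span's longer side: a step can lie beyond the nearer end of the span and within the allowance; without the median added the miss is 1.8 kcal/mol; this step is one of the 56 steps counted.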